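What can be read off the drawn structures before anything is computed? In `CC(=O)N[c:9]1o[cH:7][cH:4][cH:3]1` the ring carbon C9 carries the nitrogen of an acetamido group and stands next to the ring oxygen. On the other side of that oxygen stands C7, which carries a hydrogen. C3 and C4 complete the five-membered ring, with C3 bonded to C9 and C4 bonded to C7. In `N#C/[CH:5]=[CH:6]\C#N` the carbons C5 and C6 are joined by a double bond, each bears one cyano group, and the two cyano groups stand cis.

Which bonds have to change? C9-C5 forms and C7-C6 forms. C5-C6 drops to a single bond. C3-C4 rises to a double bond, while C9-C3 and C4-C7 drop to single bonds.

Does the fork lie in those bonds? Both paths make the same two bonds, and at each transition state the reacting atoms form a ring of six atoms. The paths go by different names, exo and endo. The exo path leads to `CC(=O)N[C@@]12C=C[C@@H](O1)[C@@H](C#N)[C@H]2C#N`, and the endo path leads to `CC(=O)N[C@]12C=C[C@H](O1)[C@@H](C#N)[C@H]2C#N`.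

What might tell the two apart? The forecaster pictured the cyano groups of the endo arrangement beneath the furan ring, over the part that would remain as the alkene. The forecaster reasoned that they would gain a stabilizing overlap and a favourable electrostatic contact there. The forecaster reasoned that the exo arrangement would lose that contact and would bring the nitrile dipoles near the oxygen lone pairs. The forecaster judged that the acetamido group would not discriminate strongly between the paths. The forecaster expected that the endo path would have the lower barrier, and it guessed a size for the gap between the two.

The level is ωB97M-V/def2-TZVP//B3LYP-D3(BJ)/def2-SVP in the gas phase and the energies are given in electronic energy, unless something else is named; a barrier is counted from the separated molecules. The blind forecast that the endo path would have the lower barrier does not hold: the barrier in electronic energy above the separated molecules at ωB97M-V/def2-TZVP//B3LYP-D3(BJ)/def2-SVP in the gas phase on the endo path, 13.1 kcal/mol, is higher than that on the exo path, 9.3 kcal/mol. The size of the gap comes next: the blind forecast of 1.2 kcal/mol for the gap by which the endo path would lie below the other, both barriers taken in electronic energy above the separated molecules at ωB97M-V/def2-TZVP//B3LYP-D3(BJ)/def2-SVP in the gas phase, came out 5.0 kcal/mol too large.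

What do the two transition states look like? For all that concerns their bonds and atoms, the charges are IAO charges and the bond orders are of Wiberg's kind, in the IAO basis, at B3LYP-D3(BJ)/def2-SVP. The calculation has C9-C5 at 2.48 Å and C7-C6 at 1.82 Å at the exo transition state. At the exo transition state, C7-C6 is further along than C9-C5. For the other path the optimised structure has C9-C5 at 2.15 Å and C7-C6 at 2.04 Å at the endo transition state. Bond by bond across the two paths, C9-C5 at the endo transition state, 2.15 Å, is shorter than that bond at the exo transition state, 2.48 Å, and C7-C6 at the endo transition state, 2.04 Å, is longer than that bond at the exo transition state, 1.82 Å. Where on the path do these saddle points stand? The transition state is central in both paths.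

What do the two barriers say when set against each other? The exo path is favoured over the endo path, of the paths computed, and the barrier in electronic energy above the separated molecules at ωB97M-V/def2-TZVP//B3LYP-D3(BJ)/def2-SVP in the gas phase of the exo path lies 3.8 kcal/mol below that of the endo path. What of the two products? The reaction energy in electronic energy between the separate, relaxed molecules of the two sides at ωB97M-V/def2-TZVP//B3LYP-D3(BJ)/def2-SVP in the gas phase on the endo path, -17.2 kcal/mol, and that on the exo path, -17.0 kcal/mol, are about the same. How far does the gap hang on the method? The barrier in electronic energy above the separated molecules at B3LYP-D3(BJ)/def2-SVP in the gas phase on the endo path, 11.6 kcal/mol, is higher than that on the exo path, 6.3 kcal/mol.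

What remains to be asked of the transition states is where the charge sits on the carbons of the new bonds. The charge on C5 at the exo transition state, -0.29 e, is more negative than that at the endo transition state, -0.21 e, and the charge on C6 at the endo transition state, -0.18 e, is more negative than that at the exo transition state, -0.14 e. At the ring carbon that meets C6, the charge on C7 at the endo transition state, 0.07 e, and that at the exo transition state, 0.07 e, are about the same. At the ring carbon that meets C5, the charge on C9 at the endo transition state, 0.30 e, is more negative than that at the exo transition state, 0.34 e. Does the charge on C9 at the transition state go with the barrier in this pair?

In this pair the lower barrier in electronic energy above the separated molecules at ωB97M-V/def2-TZVP//B3LYP-D3(BJ)/def2-SVP in the gas phase goes with the more positive charge on C9 at the transition state.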